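`C[Si](C)(C)[N:8]=[N+:2]=[N-:5].C/[CH:4]=[CH:1]\OC(F)(F)F`

Start with the ring of five atoms in which the bonds change: N8, N2, N5, C1 and C4. Here is the reaction as drawn, and I want you to read it atom by atom: `C[Si](C)(C)[N:8]=[N+:2]=[N-:5].C/[CH:4]=[CH:1]\OC(F)(F)F>>C[Si](C)(C)[N:8]1[N:2]=[N:5][C@H:1](OC(F)(F)F)[C@@H:4]1C`. As drawn, from left to right, this step is a 1,3-dipolar cycloaddition of an azide to an alkene.

Take the two partners in turn. In the azide `C[Si](C)(C)[N:8]=[N+:2]=[N-:5]`, N8 carries the trimethylsilyl group, and the chain runs from N8 through N2 to N5, with a positive formal charge on N2 and a negative one on N5. In the alkene `C/[CH:4]=[CH:1]\OC(F)(F)F`, C1 carries the oxygen of the trifluoromethoxy group and C4 carries a methyl group. Now go round the ring: N8 is joined to N2, N2 to N5, and C1 to C4, and the two open gaps lie between N5 and C1 and between N8 and C4. Two bonds form, N8-C4 and N5-C1, and they close the ring. You can see this in the product `C[C@H:4]1[C@@H:1](OC(F)(F)F)[N:5]=[N:2][N:8]1[Si](C)(C)C`, where the formal charges are gone and the silyl group still stands on N8. C4-C1 drops to a single bond. N8-N2 drops to a single bond. N2-N5 is drawn double on both sides.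

You need two conventions for the numbers. The level is B3LYP-D3(BJ)/def2-SVP in the gas phase, the energies are given in electronic energy and a barrier is counted from the complex of the two partners, unless something else is named. By bond order is meant the Wiberg bond order in the IAO basis.

Now follow the path, and keep your eye on the pairs N8 and C4, N5 and C1: at 1% of the stretch of the path in which the bonds change, the electronic energy at B3LYP-D3(BJ)/def2-SVP in the gas phase is 15.1 kcal/mol above the complex of the two partners, with N8-C4 at 2.48 Å (bond order 0.06), N5-C1 at 2.57 Å (0.05).

Where does the transition state lie? 46% of the stretch of the path in which the bonds change lies before the transition state. And how far have the bond changes come there? Judged by how far the bond changes have come at the transition state, 38% on average (under 40% early, over 60% late), the transition state is early; the per cent of the stretch says where it lies on the way, which is another measure.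

How high is the barrier? You are looking at a 27.0 kcal/mol barrier above the complex of the two partners, in electronic energy at B3LYP-D3(BJ)/def2-SVP in the gas phase. Beside it stands a 30.4 kcal/mol barrier above the complex of the two partners, in electronic energy at ωB97M-V/def2-TZVP//B3LYP-D3(BJ)/def2-SVP in the gas phase.

Which of the two new bonds has come further at the transition state? N5-C1 and N8-C4 are about equally far along at the transition state. Do they change together or one after the other over the whole path? Along the path N5-C1 and N8-C4 change together. The path has a single stage.

Return now to the same two pairs, N8 and C4, N5 and C1: at 96% of the stretch of the path in which the bonds change, the electronic energy at B3LYP-D3(BJ)/def2-SVP in the gas phase is 2.2 kcal/mol below the complex of the two partners, with N8-C4 at 1.63 Å (bond order 0.88), N5-C1 at 1.59 Å (0.92). The path goes on beyond the point at 96% of that stretch: the energy there is still 11.8 kcal/mol above the minimum at the product end of the path. The calculation gives a -14.0 kcal/mol reaction energy between the minima at the two ends of the path, in electronic energy at B3LYP-D3(BJ)/def2-SVP in the gas phase.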